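`C[c:6]1[n:2][n:4](-c2cccc(-c3ccco3)c2)[c:7](=O)[o:3]1`

A: Start with the five-membered ring as drawn. C6 carries a methyl group and stands between N2 and O3. N4 carries the aryl group, a phenyl ring with a furan ring at its meta position, and stands between N2 and C7. C7 carries the carbonyl oxygen and is bonded to O3.

B: Write out the whole step.

A: As drawn, it is `C[c:6]1[n:2][n:4](-c2cccc(-c3ccco3)c2)[c:7](=O)[o:3]1>>C[C:6]#[N+:2][N-:4]c1cccc(-c2ccco2)c1.O=[C:7]=[O:3]`

B: Which bonds have to change?

A: Two ring bonds break, C6-O3 and N4-C7. C7 leaves with O3 and the carbonyl oxygen, and C7-O3 rises to a double bond. The other fragment keeps the methyl group on C6 and the aryl group on N4. It is drawn with a triple bond between C6 and N2, a positive charge on N2 and a negative charge on N4.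

The step drawn here, read from left to right, is a loss of carbon dioxide from a 1,3,4-oxadiazol-2(3H)-one to a nitrile imine.

B: Where do the structures come from?

A: The saddle point and the minima on both sides were optimised at B3LYP-D3(BJ)/def2-SVP. Each other level is a single point on those geometries.

B: That leaves three questions. How high is the barrier at each level? What reaction energy does each level give? And how far does each barrier stand from the one at the level of the geometries?

A: The level is B3LYP-D3(BJ)/def2-SVP in the gas phase and the energies are given in electronic energy, unless something else is named; a barrier is counted from the reactant at its lowest located minimum. For the saddle point of this ring opening, the calculation finds a 54.1 kcal/mol barrier in electronic energy above the reactant at its lowest located minimum at B3LYP-D3(BJ)/def2-SVP in the gas phase.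

B: And the single points?

A: The first of them brings a 62.4 kcal/mol barrier in electronic energy above the reactant at its lowest located minimum at M06-2X/6-31G(d)//B3LYP-D3(BJ)/def2-SVP in the gas phase. The second brings a 59.0 kcal/mol barrier in electronic energy above the reactant at its lowest located minimum at PBE0-D3(BJ)/def2-TZVP//B3LYP-D3(BJ)/def2-SVP in the gas phase.

B: Now the two product molecules against the reactant.

A: The level of the geometries has a 44.8 kcal/mol reaction energy in electronic energy between the separate, relaxed molecules of the two sides at B3LYP-D3(BJ)/def2-SVP in the gas phase. Next comes a 53.3 kcal/mol reaction energy in electronic energy between the separate, relaxed molecules of the two sides at M06-2X/6-31G(d)//B3LYP-D3(BJ)/def2-SVP in the gas phase. The remaining level has a 47.4 kcal/mol reaction energy in electronic energy between the separate, relaxed molecules of the two sides at PBE0-D3(BJ)/def2-TZVP//B3LYP-D3(BJ)/def2-SVP in the gas phase.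

B: Back to the saddle point. How far does each single-point barrier stand from the barrier at the level of the geometries?

A: Set against B3LYP-D3(BJ)/def2-SVP, M06-2X/6-31G(d)//B3LYP-D3(BJ)/def2-SVP raises the barrier, counted from the reactant at its lowest located minimum, by 8.4 kcal/mol, both in electronic energy in the gas phase. For the remaining level, set against B3LYP-D3(BJ)/def2-SVP, PBE0-D3(BJ)/def2-TZVP//B3LYP-D3(BJ)/def2-SVP raises the barrier, counted from the reactant at its lowest located minimum, by 4.9 kcal/mol, both in electronic energy in the gas phase.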